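How far along its path does the saddle point lie when a carbene bearing two fluorine atoms adds to an alkyne bearing two methyl groups, and does this step go with its class?

Let us begin with what the drawing gives us, the groups at the reacting atoms: `[F:6][C:3][F:9].C[C:1]#[C:5]C>>C[C:1]1=[C:5](C)[C@:3]1([F:6])[F:9]`. On the left stands the carbene `[F:6][C:3][F:9]`. Its carbon, C3, carries two fluorine atoms, F6 and F9, and those are its two bonds as drawn; it bears neither hydrogen nor carbon. Beside it stands the alkyne `C[C:1]#[C:5]C`, a chain of four carbons with the triple bond C1-C5 in the middle. One methyl group sits on C1 and one on C5, and neither atom carries anything else. Read from either end, this molecule is the same, so the two alkyne carbons bear identical groups. On the right stands the product `C[C:1]1=[C:5](C)[C@:3]1([F:6])[F:9]`, which holds a three-membered ring with a double bond in it. Two methyl groups sit on the double bond of that ring, one on each carbon, and two fluorine atoms sit on the remaining ring carbon. As drawn, from left to right, this step is an addition of a singlet carbene to an alkyne (a cyclopropene forms).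

Now take the step bond by bond, with a pencil in hand. Two bonds form, C3-C1 and C3-C5, and both of them end on the same atom, C3. C1-C5 drops from a triple bond to a double bond. No bond breaks as drawn, and every atom of the two reactants is found again in the product. The bonds F6-C3 and C3-F9 are drawn as single bonds on both sides of the arrow, and the methyl groups stay where they were, on C1 and C5. Count the neighbours at each reacting atom: C3 has two on the left and four on the right, while C1 and C5 each have two on the left and three on the right.

The path was followed from the saddle point down to both ends. The question now is how far C3-C1 and C3-C5 have come at that saddle point, and where that stands among steps of the same class.

Counted from the complex of the two partners, the energies are electronic, at B3LYP-D3(BJ)/def2-SVP in the gas phase; how far a bond has come is measured by the share made of its change in Wiberg bond order from end to end of the path. This step's barrier is 6.2 kcal/mol and its reaction energy -51.5 kcal/mol. The saddle point in numbers: C3-C1 1.96 Å (bond order 0.41) and C3-C5 2.46 Å (bond order 0.32). At the saddle point the two forming bonds have come 34% of their way on the mean; its class, 45 steps computed alike, has a median of 26%, with eight of ten from 18% to 31%: this step lies over the upper end of that span. Cut in two at their median reaction energy, -66.8 kcal/mol, these steps part so: the more downhill half has its saddle points at a median of 26%, the other half at 24%: 2 points apart, the more downhill half the further along, but step by step the tie runs the other way (a correlation of +0.56 between reaction energy and progress): in this class the two halves do not part clearly; this step is of the less downhill half. Three classes, computed alike and ordered by their median reaction energies, each with that median and, behind it, the median of how far the bonds have come at its saddle points: this step's class, 45 steps: -66.8 kcal/mol, 26%; a [2+2] cycloaddition of a ketene with a carbonyl compound to a beta-lactone, 342 steps: -30.7 kcal/mol, 34%; a cheletropic loss of carbon monoxide from a cyclic ketone to a diene, 333 steps: +28.4 kcal/mol, 58%. In this step's class the bonds have come within 8 points of the class's median in eight of ten or more of the steps: so much to allow for on a next step of the class.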